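Start with what the drawing alone shows. The reactant `C1C[C@@H:1]([O:6][CH:3]=[O:2])[CH2:4]C1` is a five-membered carbon ring. C1 of that ring carries O6, and O6 is joined to the formyl carbon C3, which bears a hydrogen and the doubly bonded O2. C4 is the ring neighbour of C1 and carries H4. The products are `[O:6]=[CH:3][OH:2]` and `[CH:4]1=[CH:1]CCC1`. Reading one side against the other, H4-O2 forms, H4-C4 breaks and C1-O6 breaks. C4-C1 rises to a double bond, O6-C3 rises to a double bond, and C3-O2 drops to a single bond. At the transition state the reacting atoms form a ring of six atoms.

What would someone say who had only these structures? The forecaster reasoned that all the bond changes belong to one cyclic event, so it expected a path in one stage with no intermediate. It reasoned that stretching C1-O6 would put partial positive charge on C1, and that a secondary carbon should tolerate such charge. It thought that H4 would become acidic only once that charge had developed, so C1-O6 was expected to change before H4-C4. The forecaster argued that two bonds must break with only weak charge separation to assist, so the barrier should be high. The forecaster thought the cyclic arrangement would keep that cost from going further up. The saddle point was expected to be central.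

None of this can be tested until the terms are fixed. On energies, what follows is electronic energy at B3LYP-D3(BJ)/def2-SVP in the gas phase wherever nothing else is named, with each barrier counted from the minimum at the reactant end of the path. On the bonds, by bond order is meant the Wiberg bond order in the IAO basis, by charge the IAO charge.

Now walk the path from the reactant end. The first thing to know is where H4 sits between C4 and O2, and how long the link from C1 to O6 is, at a point on the way up: 26% into the stretch of the path in which the bonds change, the electronic energy at B3LYP-D3(BJ)/def2-SVP in the gas phase stands at 22.2 kcal/mol above the minimum at the reactant end of the path; H4-O2 is 1.77 Å long (bond order 0.06), H4-C4 is 1.09 Å long (0.85), C1-O6 is 1.82 Å long (0.69).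

The next thing to know is where the top of the path lies. In the calculation, the transition state comes at 65% of the stretch of the path in which the bonds change. How high is it there? The path's own top corresponds to a barrier in electronic energy above the minimum at the reactant end of the path at B3LYP-D3(BJ)/def2-SVP in the gas phase that comes to 39.4 kcal/mol. A second energy on the same geometries yields a barrier in electronic energy above the minimum at the reactant end of the path at ωB97M-V/def2-TZVP//B3LYP-D3(BJ)/def2-SVP in the gas phase that comes to 43.0 kcal/mol. On the height, the blind forecast of 42.0 kcal/mol for the barrier in electronic energy above the minimum at the reactant end of the path at B3LYP-D3(BJ)/def2-SVP in the gas phase lies 2.6 kcal/mol over the calculated value.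

Beyond the top the same three distances are worth checking again, with H4 as the atom to watch: 74% into the stretch of the path in which the bonds change, the electronic energy at B3LYP-D3(BJ)/def2-SVP in the gas phase stands at 34.3 kcal/mol above the minimum at the reactant end of the path; H4-O2 is 1.12 Å long (bond order 0.58), H4-C4 is 1.51 Å long (0.24), C1-O6 is 2.14 Å long (0.15).

Four questions were set up at the start, and three are still open. How many stages does the path have? The blind forecast that the path would run in one stage holds: the path has a single stage. Where does the saddle point stand among the bond changes? Here the forecast that the transition state would be central holds: judged by how far the bond changes have come, the transition state is central. What remains is the sequence of the two breaking bonds. For C1-O6 the computed path says that C1-O6 reaches half of its change at 56% of the stretch of the path in which the bonds change. For the bond from carbon to hydrogen, H4-C4 reaches half of its change at 65% of that stretch. As to the sequence, the blind forecast that C1-O6 would change before H4-C4 along the path has the numbers leaning in its favour: they put C1-O6 ahead, though not by enough on every measure for a firm call.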